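Bonds to make and break, read off `CS[C:5](=[S:3])[O:4][C@@H:7](C(F)(F)F)[CH2:2]C=O>>CS[C:5]([SH:3])=[O:4].O=C/[CH:2]=[CH:7]\C(F)(F)F`: H2-S3 forms, while H2-C2 and C7-O4 break. The step drawn here, read from left to right, is a Chugaev elimination. One molecule in, two out. The reactant `CS[C:5](=[S:3])[O:4][C@H:7]([CH2:2]C=O)C(F)(F)F` is a dithiocarbonate. C5 carries a methylthio group, a double bond to S3 and a single bond to O4, and O4 links it to C7. C7 is a stereocentre: it bears O4, one hydrogen, a trifluoromethyl group and C2. C2 is a methylene carbon holding H2 and one further hydrogen, and it also bears a formyl group, which puts H2 on the carbon alpha to the aldehyde. H2 passes from C2 to S3. One product is `CS[C:5](=[O:4])[SH:3]`, a dithiocarbonic acid monoester, in which O4-C5 rises to a double bond, C5-S3 drops to a single bond, and S3 carries the former H2. The other product is `O=C/[CH:2]=[CH:7]\C(F)(F)F`, an enal, in which C2-C7 rises to a double bond. The formyl group on C2 and the trifluoromethyl group on C7 are drawn cis to each other across that double bond, and C7 is a stereocentre no longer. The two levels differ in how the energy is computed, not in the structures: the geometries are those of B3LYP-D3(BJ)/def2-SVP; all energies are electronic energies in the gas phase; reaction energies are differences between the separate, relaxed molecules of the two sides. This step's reaction energy reads 15.4 kcal/mol at B3LYP-D3(BJ)/def2-SVP and 7.6 kcal/mol at B3LYP-D3(BJ)/def2-TZVP; that is a shift of -7.8 kcal/mol. Among the 224 steps counted for this class, the same change of level shifts the reaction energy by -6.0 kcal/mol in the median, by -7.4 kcal/mol to -5.0 kcal/mol in eight of ten; this step is among those counted and lies under that span. With a further step of this class in hand, take 6.0 kcal/mol off the value at B3LYP-D3(BJ)/def2-SVP, and the result estimates that step's reaction energy at B3LYP-D3(BJ)/def2-TZVP, give or take 1.4 kcal/mol, as far as that span reaches from the median; such a margin covers the move from one level to the other and says nothing of the error left at the second. For this step the rule yields 15.4 kcal/mol less 6.0 kcal/mol, that is 9.4 kcal/mol; the calculation at B3LYP-D3(BJ)/def2-TZVP has 7.6 kcal/mol; the two values lie 1.8 kcal/mol apart, outside the margin; without the median shift the two values lie 7.8 kcal/mol apart.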